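In `COC(=O)[N:1]=[N+:7]=[N-:2].c1cc(C[C:5]#[CH:4])co1>>COC(=O)[n:1]1[n:7][n:2][cH:4][c:5]1Cc1ccoc1`, two bonds have to be made, N1-C5 and N2-C4, and no connection between two atoms has to be broken. The step drawn here, read from left to right, is a 1,3-dipolar cycloaddition of an azide to an alkyne. On the left stand two separate molecules. The azide `COC(=O)[N:1]=[N+:7]=[N-:2]` is a chain of three nitrogens, N1, N7 and N2, drawn with the double bonds N1-N7 and N7-N2, a formal positive charge on the central atom N7 and a formal negative charge on the end atom N2. N1, at the opposite end of that chain, carries a methoxycarbonyl group, joined through its carbonyl carbon. The alkyne `[CH:4]#[C:5]Cc1ccoc1` has its triple bond between C4 and C5. C4 is the end of the alkyne and carries one hydrogen. C5 carries a methylene group, which links it to a furan ring at a ring carbon one atom removed from the ring oxygen. On the right stands a single molecule, the triazole `COC(=O)[n:1]1[n:7][n:2][cH:4][c:5]1Cc1ccoc1`, drawn with no formal charges. Its ring has five atoms: N1, N7, N2, C4 and C5. C5-C4 is no longer a triple bond, and N1-N7, N7-N2 and C5-C4 are all bonds of that ring. N1 now has three neighbours, N7, C5 and the carbonyl carbon. The methoxycarbonyl group on N1 and the methylene group on C5 stand on adjacent ring atoms, and the hydrogen on C4 stands next to N2. One set of geometries, optimised at B3LYP-D3(BJ)/def2-SVP, serves both levels; the energies are electronic, in the gas phase; a reaction energy is the difference between the separate, relaxed molecules of the two sides. The reaction energy of this step is -62.7 kcal/mol at B3LYP/def2-SVP, -70.0 kcal/mol at B3LYP-D3(BJ)/def2-SVP, a shift of -7.3 kcal/mol. For this class (427 counted steps), the shift has a median of -6.7 kcal/mol, eight of ten from -8.2 kcal/mol to -5.3 kcal/mol; this step is among those counted and lies inside that span. For a further step of this class, its reaction energy at B3LYP/def2-SVP less 6.7 kcal/mol stands for the one at B3LYP-D3(BJ)/def2-SVP, allowing 1.5 kcal/mol, as far as that span reaches from the median; that margin is on the change of level alone. This step by the rule: -62.7 kcal/mol less 6.7 kcal/mol comes to -69.4 kcal/mol; the value computed at B3LYP-D3(BJ)/def2-SVP is -70.0 kcal/mol; 0.6 kcal/mol apart, inside the margin.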